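The question: starting from the drawn structures, trace this step from the reactant end to the product end, name the bonds that change, and say where its transition state lies and how high it stands.

In `N#CC[S:2][OH:5]`, S2 carries two groups: a methylene that bears the cyano group, and the oxygen O5, which in turn carries the hydrogen H5. O5 is joined only to S2 and H5. The other partner, `[CH:7]#[CH:8]`, is the bare alkyne: C7 and C8 are joined by a triple bond, and each carries one hydrogen of its own. Neither carbon bears any further group, so C7 and C8 are alike as drawn and the labels alone tell them apart.

Drawn in full, the step is `[CH:7]#[CH:8].N#CC[S:2][OH:5]>>N#CC[S@@:2]([CH:8]=[CH2:7])=[O:5]`. As drawn, from left to right, this step is a syn addition of a sulfenic acid to an alkyne over five centres, giving the vinyl sulfoxide.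

Reading across the arrow, two bonds form and one breaks. C7-H5 forms, so the hydrogen that stood on oxygen ends on carbon. C8-S2 forms, which puts the sulfur on the other alkyne carbon. O5-H5 breaks. The three bonds join five atoms: C7, C8, S2, O5 and H5. In the product, S2 carries the methylene with its cyano group, C8, and O5, to which it is drawn with a double bond. C7-C8 is drawn triple on the left and double on the right.

Two conventions come in here, ahead of the numbers. Throughout, unless the sentence names something else, read every energy as electronic energy at B3LYP-D3(BJ)/def2-SVP in the gas phase and every barrier as measured from the complex of the two partners. As for the bonds, by bond order is meant the Wiberg bond order in the IAO basis, by charge the IAO charge.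

The atoms to look at on the climb are H5, with its partners O5 and C7, and S2, with its partner C8. Once 24% of the stretch of the path in which the bonds change lies behind, the electronic energy at B3LYP-D3(BJ)/def2-SVP in the gas phase has come to 14.5 kcal/mol above the complex of the two partners; C7-H5 measures 1.74 Å (bond order 0.12), C8-S2 measures 2.56 Å (0.15), O5-H5 measures 1.01 Å (0.73).

Where does the transition state lie? The transition state lies at 47% of the stretch of the path in which the bonds change.

How far have the bond changes come there? Judged by how far the bond changes have come, the transition state is early. For the two bonds at H5, at the transition state, O5-H5 and C7-H5 are about equally far along.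

How high does the transition state stand? The calculation comes to a barrier that comes to 19.5 kcal/mol in electronic energy above the complex of the two partners at B3LYP-D3(BJ)/def2-SVP in the gas phase. Beside it stands a barrier that comes to 23.2 kcal/mol in electronic energy above the complex of the two partners at ωB97M-V/def2-TZVP//B3LYP-D3(BJ)/def2-SVP in the gas phase.

Along the path the bonds change in one stage.

On the descent, the atoms to look at are again H5, O5 and C7, together with S2 and C8. Once 98% of the stretch of the path in which the bonds change lies behind, the electronic energy at B3LYP-D3(BJ)/def2-SVP in the gas phase has come to 10.0 kcal/mol below the complex of the two partners; C7-H5 measures 1.10 Å (bond order 0.89), C8-S2 measures 1.99 Å (0.79), O5-H5 measures 1.98 Å (0.04).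

At 98% of that stretch the path is not yet at its end: the energy there lies 7.1 kcal/mol above the minimum at the product end of the path. The step as a whole carries a reaction energy of -17.1 kcal/mol in electronic energy between the minima at the two ends of the path at B3LYP-D3(BJ)/def2-SVP in the gas phase.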